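The cyclobutyl member is `CC(C)/[CH:3]=[S+:9]/[O-:2].C1CC([CH:6]=[CH2:7])C1>>CC(C)[C@H:3]1[S:9][O:2][CH2:7][C@@H:6]1C1CCC1`, and the cyclopropyl member is `CC(C)/[CH:3]=[S+:9]/[O-:2].C1CC1[CH:6]=[CH2:7]>>CC(C)[C@@H:3]1[S:9][O:2][CH2:7][C@H:6]1C1CC1`. One class holds both reactions shown: taken from left to right as drawn, either one is a 1,3-dipolar cycloaddition of a sulfine (a thiocarbonyl oxide) to an alkene.

Both members share one left-hand partner, the sulfine, in which C3 carries an isopropyl group and is doubly bonded to S9, and S9 in turn carries O2; S9 bears the formal positive charge and O2 the formal negative charge. The other left-hand partner in each reaction is a terminal alkene with the double bond C6-C7, where C7 is the methylene end and C6 carries the ring substituent. The right-hand side of each reaction is one molecule, a saturated five-membered ring made up of C3, S9, O2, C7 and C6. Two bonds form, C3-C6 and O2-C7, and neither exists on the left-hand side. C3-S9 drops to a single bond, C6-C7 drops to a single bond, and the formal charges on S9 and O2 are gone. The one group that is changed is the carbocycle on C6: a four-membered ring in the cyclobutyl member, a three-membered ring in the cyclopropyl member. On the left-hand side it is attached to the alkene carbon C6; on the right-hand side it is attached to the same atom, now the ring carbon between C3 and C7. In both positions it sits directly on an atom whose bonds change.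

Only the level changes; the reaction energies stay electronic and in the gas phase; both reaction energies are defined alike: the difference between the separate, relaxed molecules of the two sides, with the left-hand side subtracted; the same structures, those optimised at B3LYP-D3(BJ)/def2-SVP, are used at both levels; lower means more negative or less positive, and a lower member is named only where the two differ by more than 1.0 kcal/mol. At B3LYP-D3(BJ)/def2-SVP the reaction energy of the cyclobutyl member is -45.0 kcal/mol and that of the cyclopropyl member -43.5 kcal/mol; the two differ by 1.5 kcal/mol, with the cyclobutyl member the lower. For the reaction energy at B3LYP-D3(BJ)/def2-TZVP the calculation returns -26.7 kcal/mol for the cyclobutyl member and -25.5 kcal/mol for the cyclopropyl member; the two differ by 1.2 kcal/mol, with the cyclobutyl member the lower. Subtracting the cyclobutyl member's reaction energy from the cyclopropyl member's gives the energy of a formal exchange: the cyclopropyl member's reaction forwards, the cyclobutyl member's backwards. The cyclobutyl member's reaction energy shifts by +18.3 kcal/mol between B3LYP-D3(BJ)/def2-SVP and B3LYP-D3(BJ)/def2-TZVP; the cyclopropyl member's shifts by +18.0 kcal/mol; that takes the difference from +1.5 kcal/mol to +1.2 kcal/mol: a change of 0.3 kcal/mol. In this class, where 480 pairs of 376 reactions are counted, the median sizes are 18.3 kcal/mol for the shift of a reaction energy and 0.6 kcal/mol for the change of a difference; in eight pairs out of ten the change stays at 1.5 kcal/mol or less; a lower member is named at B3LYP-D3(BJ)/def2-SVP in 374 pairs; at B3LYP-D3(BJ)/def2-TZVP that member stays lower in 329, gives way in 2, and the call is too close in 43; this pair was itself counted. If the pair is a new one of this class, no correction is applied: the difference at B3LYP-D3(BJ)/def2-SVP is taken over at B3LYP-D3(BJ)/def2-TZVP, and eight times out of ten that misses by 1.5 kcal/mol or less; of the 374 ranked pairs the ranking survives in 329; the 0.6 kcal/mol of a difference compares with 18.3 kcal/mol for a reaction energy on its own: at least double; what is measured is the change of level, not the error of either level. For this pair the rule is off by 0.3 kcal/mol, a miss within the 1.5 kcal/mol that covers eight pairs in ten; and the cyclobutyl member keeps the lower reaction energy from B3LYP-D3(BJ)/def2-SVP to B3LYP-D3(BJ)/def2-TZVP.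

How often such an estimate holds was counted on some computed cases of the class; for further cases it may hold less often.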